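How far along its path does the saddle point of this step lie, and how does it stand among the other steps of its class?

Begin at the reactant end of the path, before any bond has started to change. The whole step, as drawn, is `C[N:2]1[C:8](=[O:5])[C:4](=[O:1])[CH:7]=[C:10]1F>>C/[N:2]=[C:10](\F)[CH:7]=[C:4]=[O:1].[C-:8]#[O+:5]`. As drawn, from left to right, this step is a loss of carbon monoxide from a pyrrole-2,3-dione to an imidoylketene.

Let us read the reactant atom by atom. It is a five-membered ring made of N2, C8, C4, C7 and C10. N2 is the ring nitrogen and carries a methyl group, and its two ring neighbours are C8 and C10. C8 is a carbonyl carbon, with O5 doubly bonded to it. C4, its other ring neighbour, is a second carbonyl carbon, with O1 doubly bonded to it. The two carbonyl groups therefore stand side by side in the ring, joined by C8-C4. C7 carries the one hydrogen atom of the ring and is doubly bonded to C10. C10 carries the fluorine atom and closes the ring to N2.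

Now look at the product side. C8 and O5 have left the ring as a pair, and they make up the carbon monoxide `[C-:8]#[O+:5]`, drawn with a triple bond, a formal negative charge on C8 and a formal positive charge on O5. To free that pair, two bonds break: N2-C8 and C8-C4. Both belong to C8, so the atom that departs is the one between the nitrogen and the second carbonyl carbon.

The four ring atoms that remain open up into the chain `C/[N:2]=[C:10](\F)[CH:7]=[C:4]=[O:1]`. Follow it along from the nitrogen. N2 still carries its methyl group, and N2-C10 rises to a double bond. C10 still carries the fluorine atom, and C7-C10 drops to a single bond. C4-C7 rises to a double bond, and C7 keeps its hydrogen. C4 ends up doubly bonded to both C7 and O1, at the end of the chain.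

So the product end of the path holds one open chain and one carbon monoxide, and the ring of the reactant is gone.

Energies are electronic, at B3LYP-D3(BJ)/def2-SVP in the gas phase, counted from the minimum at the reactant end of the path; how far a bond has come means the share made of its change in Wiberg bond order between the path's two ends. The barrier comes to 37.0 kcal/mol, the reaction energy to +28.0 kcal/mol. At the saddle point N2-C8 measures 2.09 Å (bond order 0.31) and C8-C4 measures 2.15 Å (bond order 0.32). 68%: so far, on the mean, the two breaking bonds have come at the saddle point; over 182 steps of the class, computed alike, the median is 74%, and the middle eight tenths run from 71% to 77%: this step lies under the lower end of that span. Halved at the median of their reaction energies, +37.8 kcal/mol, these steps show a median of 73% at the saddle points of the less uphill half and of 75% in the other half: in this class the bonds have come less far at the saddle points of the less uphill steps; this step is of the less uphill half. Three classes computed alike, in the order of their median reaction energies, each with that median and with the median of how far the bonds have come at its saddle points: 3,898 steps of the kind a Diels-Alder reaction: -35.0 kcal/mol, 35%; 54 steps of the kind a transfer of two hydrogens from an amine borane to an imine: -19.8 kcal/mol, 38%; this step's own class, 182 steps: +37.8 kcal/mol, 74%. On a next step of this step's class allow for 3 points to either side of the class's median: eight of ten or more of its steps lie within that; less far the less uphill that next step is. B3LYP-D3(BJ)/def2-SVP puts this step's reaction energy too high: on the same geometries ωB97M-V/def2-TZVP gives +19.5 kcal/mol. At ωB97M-V/def2-TZVP the median reaction energy for this step's class would be about +29 kcal/mol in place of +37.8 kcal/mol.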